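Read off `O=C(c1ccccc1)c1c[c:5]c(OC[CH:7]=[CH2:2])c(C(=O)c2ccccc2)c1O>>O=C(c1ccccc1)c1c[c:5]2c(c(C(=O)c3ccccc3)c1O)OC[C@@H:7]2[CH2:2]`, C5 is a ring carbon with an unpaired electron and no hydrogen. One neighbour of C5 carries the ether oxygen of an allyl group, whose methylene joins that oxygen to C7, and C7 is doubly bonded to C2. The other neighbour of C5 carries hydrogen, and the remaining ring positions hold two benzoyl groups and a hydroxyl group. The change drawn is a closure of a five-membered ring by an aryl radical onto an allyl group. C7-C5 is the bond that forms, and C2-C7 falls to a single bond, so the unpaired electron stands on C2 in the product.

The forecaster reasoned that aryl radicals were among the most reactive carbon radicals. The forecaster argued that a carbon-carbon sigma bond gained for an alkene pi bond should make the closure strongly exothermic. Such a step should have an early transition state with a long forming bond. The forecaster thought the short tether would exact a cost, because the allyl arm would have to twist to bring the C7 lobe to the radical orbital. The forecaster judged that cost to be modest. The benzoyl and hydroxyl groups should have slight influence on the barrier. The forecaster reasoned that freezing the allyl rotors would add to the free energy of activation.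

The allyl double bond appears as C2-C7 measuring 1.32 Å in the path's first minimum. The optimised structures give C7-C5 of length 2.32 Å at the transition state and C2-C7 measuring 1.34 Å at the transition state. The guess of 2.30 Å for C7-C5 came out 0.02 Å too short. The same two bonds appear as C7-C5 measuring 1.52 Å at the path's product end and C2-C7 measuring 1.49 Å in the path's last minimum.

For the energies, the zero is the minimum on the reactant side, with gas-phase free energy (298 K, 1 atm, low modes treated after Grimme). The source of energies and coordinates is a neural network potential, OrbMol v2. The closure has a barrier of 4.6 kcal/mol. The blind forecast of 6.5 kcal/mol for the barrier turned out 1.9 kcal/mol too high. The step closes with a reaction energy that comes to -32.6 kcal/mol from the first minimum to the last. The path was traced from one starting conformer. The potential approximates ωB97M-V/def2-TZVPD.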